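Student: Here is the step `Fc1cccc([N:2]=[N+:4]=[N-:5])c1.C/[CH:9]=[CH:8]/CC#N>>C[C@H:9]1[N:2](c2cccc(F)c2)[N:4]=[N:5][C@@H:8]1CC#N`. Which bonds change, and how high is the climb?

Tutor: Let us take it one question at a time. Two bonds have to form, N2-C9 and N5-C8, and none is drawn as breaking. N2-N4 drops to a single bond, and C9-C8 drops to a single bond. The step drawn here, read from left to right, is a 1,3-dipolar cycloaddition of an azide to an alkene. Partner A is `[N-:5]=[N+:4]=[N:2]c1cccc(F)c1`, which bears N2, N4 and N5, and partner B is `C/[CH:9]=[CH:8]/CC#N`, which bears C8 and C9.

Now look at what sits on the reacting atoms. N2 carries the fluorophenyl ring, C9 carries a methyl group, and C8 carries a methylene that bears the cyano group. N5 is the chain end and has no substituent, while N4 stands in the middle and stays bonded to both of its neighbours. The product is drawn with a ring of five atoms.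

Does anything stand between the reactants and that ring, such as an intermediate? The path has a single stage. How close have the reacting atoms come at the top of that path? The optimised saddle point has a single imaginary frequency of 386i cm-1 and 2.16 Å for N2-C9 and 2.11 Å for N5-C8 at the transition state. For comparison, the finished ring has an N2-C9 distance of 1.47 Å at the product end of the path and an N5-C8 distance of 1.48 Å.

How far has the bonding itself moved at that point? The bond orders are of Wiberg's kind, in the IAO basis and the charges are IAO charges, at B3LYP-D3(BJ)/def2-SVP. The new contacts show an N2-C9 bond order of 0.31 at the transition state and an N5-C8 bond order of 0.37. The same structure has an N2-N4 bond order of 1.39 and a C9-C8 bond order of 1.51. On average the two forming bonds stand at 36% of their change in bond order. The saddle point is early.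

Which partner gives electrons as this happens? Partner B has given up 0.07 e of charge at the transition state, and partner A has taken up 0.07 e of charge at the transition state. On the orbital side, the gap from the HOMO of partner A to the LUMO of partner B at B3LYP-D3(BJ)/def2-SVP, 6.6 eV, is larger than the gap from the HOMO of partner B to the LUMO of partner A at B3LYP-D3(BJ)/def2-SVP, 5.9 eV.

That leaves your second question, the height of the step. Energies are given in electronic energy at ωB97M-V/def2-TZVP//B3LYP-D3(BJ)/def2-SVP in the gas phase and a barrier is counted from the separated molecules, unless something else is named. The calculation gives a 19.0 kcal/mol barrier above the separated molecules, in electronic energy at ωB97M-V/def2-TZVP//B3LYP-D3(BJ)/def2-SVP in the gas phase. And where does the step end? It comes out at a reaction energy that comes to -32.0 kcal/mol between the separate, relaxed molecules of the two sides, in electronic energy at ωB97M-V/def2-TZVP//B3LYP-D3(BJ)/def2-SVP in the gas phase.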